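`C[S@@:9]([CH2:6][CH:5]=[CH2:3])=[N:8]C(=O)c1ccc(C(F)(F)F)cc1`

Start with two bonds, C3-N8 to be made and C6-S9 to be broken, and read them off the reaction as drawn: `C[S@@:9]([CH2:6][CH:5]=[CH2:3])=[N:8]C(=O)c1ccc(C(F)(F)F)cc1>>C[S:9][N:8](C(=O)c1ccc(C(F)(F)F)cc1)[CH2:3][CH:5]=[CH2:6]`. As drawn, from left to right, this step is a [2,3] rearrangement of an allyl sulfilimine to an N-allyl sulfenamide.

What do you have on the left? One molecule, with a sulfur, S9, that the drawing marks as a stereocentre. S9 bears a methyl group, the allyl chain through C6, and a double bond to N8. Now follow that chain along: C6 is a methylene carbon, C5 is the inner carbon, and C3 is the terminal methylene of the carbon-carbon double bond.

And on the right? Again one molecule, with C6-S9 gone and C3-N8 new. Which end of the chain sits on nitrogen now? It is C3, the end that had no bond to sulfur on the left.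

What becomes of the double bond in the chain? C3-C5 drops to a single bond, and C5-C6 rises to a double bond, with C6 as the terminal methylene on the right. The bond between sulfur and nitrogen is drawn double on the left and single on the right. You can also see that the sulfur on the right has lost the allyl chain and its stereo mark, and that N8 now has three single bonds, one of them to C3. Both sides are drawn with no formal charge. Look, finally, at the acyl group on N8: it is a benzoyl group with a trifluoromethyl group para to its carbonyl.

A reaction energy here is the product side's energy less the reactant side's, taken between the reactant and the product, each at its lowest located minimum; the class is one in which one molecule becomes another; the level is B3LYP-D3(BJ)/def2-SVP in the gas phase, for geometries and harmonic frequencies too. The correction of this step is +0.5 kcal/mol: its reaction energy is -20.9 kcal/mol in electronic energy and -20.4 kcal/mol with zero-point energy. Every vibration keeps some energy even at absolute zero, its zero-point energy, and the correction is the change of that energy; the number of molecules stays the same, so no free motion is traded for vibration: the correction comes from vibrations that have grown stiffer or softer. For the 17,607 computed steps of whatever class in which one molecule becomes another, the largest with 26 non-hydrogen atoms, the corrections centre on a median of 0.0 kcal/mol, with four in five between -0.9 kcal/mol and +1.9 kcal/mol; for any such step of a class not counted here the rule by the count of molecules lets the electronic reaction energy stand as the estimate; margin 1.9 kcal/mol. +1.1 kcal/mol is the median correction of 70 counted steps of this one class; four in five of them lie from +0.6 kcal/mol to +1.3 kcal/mol; the step told here stands under that range. On a further step of the class the estimate of the reaction energy with zero-point energy is its electronic reaction energy plus 1.1 kcal/mol, with a margin of 0.5 kcal/mol, that range's farthest reach from its median, which covers at least four in five of the counted steps; a margin here is on the correction alone, not on the reaction energy's own accuracy. Worked on this step, the rule by the count of molecules keeps -20.9 kcal/mol; the calculation has -20.4 kcal/mol; the two lie 0.5 kcal/mol apart, inside the count's margin of 1.9 kcal/mol. Worked with the class's median, -20.9 kcal/mol plus 1.1 kcal/mol comes to -19.8 kcal/mol, which lies 0.6 kcal/mol from the computed -20.4 kcal/mol, outside the class's margin of 0.5 kcal/mol; here the rule by the count of molecules comes nearer. A basis as small as def2-SVP describes oxidised sulfur poorly. With the geometries unchanged, a better level, ωB97M-V/def2-TZVP, gives this step an electronic reaction energy of -14.3 kcal/mol.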